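Before any number is trusted, what do the drawn structures themselves say? The reactant `O=[CH:6][CH2:7][C@H:2]1CN1` carries an aldehyde group whose carbon is C6. C6 is bonded to the methylene carbon C7, and C7 is bonded to C2, a carbon of the three-membered ring that also holds a nitrogen and a further methylene group. C2 bears the hydrogen H2. The products are `C1N[C:2]1=[CH2:7]` and `O=[CH2:6]`.

What has to change to get from one side to the other? The hydrogen leaves the ring carbon, so C2-H2 breaks. It ends on the aldehyde carbon, where C6-H2 forms. The link between the aldehyde carbon and the methylene carbon, C6-C7, breaks, and this sets formaldehyde free. C7-C2 rises to a double bond, which leaves a methylene end outside the nitrogen ring. At the saddle point the reacting atoms C2, H2, C6 and C7 form a ring of four atoms.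

A sceptic now asks three things. How high is the climb over this saddle point? What does the number become when other levels are applied as single points on the optimised structures of the saddle point and of the minima on both sides? How costly is the whole step from end to end? A convention is needed before any energy can be read: the level is B3LYP-D3(BJ)/def2-SVP in the gas phase and the energies are given in electronic energy, unless something else is named; a barrier is counted from the minimum at the reactant end of the path.

The barrier is asked about before anything else. As the calculation has it, on the geometries optimised at B3LYP-D3(BJ)/def2-SVP, the saddle point's and those of the minima on both sides, the barrier in electronic energy above the minimum at the reactant end of the path in the gas phase comes to 80.9 kcal/mol at B3LYP-D3(BJ)/def2-SVP, 81.2 kcal/mol at B3LYP/def2-SVP, 85.1 kcal/mol at M06-2X/def2-TZVP and 85.5 kcal/mol at ωB97M-V/def2-TZVP.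

Next the two ends of the path. At the geometry's own level the step has a reaction energy in electronic energy between the minima at the two ends of the path at B3LYP-D3(BJ)/def2-SVP in the gas phase that comes to 30.6 kcal/mol. With the dispersion term left out, the calculation finds a reaction energy in electronic energy between the minima at the two ends of the path at B3LYP/def2-SVP//B3LYP-D3(BJ)/def2-SVP in the gas phase that comes to 31.0 kcal/mol. The third level in the series yields a reaction energy in electronic energy between the minima at the two ends of the path at M06-2X/def2-TZVP//B3LYP-D3(BJ)/def2-SVP in the gas phase that comes to 32.2 kcal/mol. The fourth returns a reaction energy in electronic energy between the minima at the two ends of the path at ωB97M-V/def2-TZVP//B3LYP-D3(BJ)/def2-SVP in the gas phase that comes to 33.5 kcal/mol.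

What remains is the distance of each barrier from that of the geometry's own level, taken in the same order of levels. On the dispersion term: at B3LYP-D3(BJ)/def2-SVP, in electronic energy, the D3(BJ) dispersion term moves the barrier, counted from the minimum at the reactant end of the path, by 0.3 kcal/mol, which counts as about the same. For the third level, going from B3LYP-D3(BJ)/def2-SVP to M06-2X/def2-TZVP//B3LYP-D3(BJ)/def2-SVP, in electronic energy in the gas phase, raises the barrier, counted from the minimum at the reactant end of the path, by 4.2 kcal/mol. For the fourth, going from B3LYP-D3(BJ)/def2-SVP to ωB97M-V/def2-TZVP//B3LYP-D3(BJ)/def2-SVP, in electronic energy in the gas phase, raises the barrier, counted from the minimum at the reactant end of the path, by 4.6 kcal/mol.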